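The bonds to be made and broken are read from `[CH:7]#[N+:3][CH2-:4].COC(=O)C[C:9]#[CH:2]>>COC(=O)C[C:9]1=[CH:2][CH:7]=[N:3][CH2:4]1`. As drawn, from left to right, this step is a 1,3-dipolar cycloaddition of a nitrile ylide to an alkyne. Two bonds form, C7-C2 and C4-C9, and none is drawn as breaking. The ylide `[CH:7]#[N+:3][CH2-:4]` has C7 bearing one hydrogen and triple-bonded to N3, which carries the formal positive charge; C4, a methylene end bonded to N3, carries the formal negative charge. The alkyne `[CH:2]#[C:9]CC(=O)OC` ends in C2, which bears one hydrogen; C9, the other carbon of the triple bond, bears a methylene group that links it to the carbonyl carbon of a methyl ester. The product `COC(=O)C[C:9]1=[CH:2][CH:7]=[N:3][CH2:4]1` is a five-membered ring of C9, C2, C7, N3 and C4 with no formal charge. Within that ring C2-C9, a triple bond in the alkyne, is a double bond, and the triple bond between C7 and N3 is a double bond too. The methylene group of the ester side chain stands on C9, next to C4 in the ring, while the hydrogen-bearing C2 is bonded to C7. Every barrier is taken from the separated molecules; the barriers told here are electronic energies, all at B3LYP-D3(BJ)/def2-SVP; every structure stays as optimised in the gas phase; a solvent model changes the energy alone. This step has a barrier of 5.7 kcal/mol in the gas phase and one of 9.7 kcal/mol in a conductor-like polarizable continuum model of acetonitrile: a change of +4.0 kcal/mol. Looking at all 305 counted steps of this class, a median shift of +1.8 kcal/mol is found, and a span of +1.1 kcal/mol to +2.6 kcal/mol for eight of ten; this step is one of the counted; it lies above that span. As for a further step of this class, the barrier in the gas phase plus 1.8 kcal/mol serves as the estimate of the one in the conductor-like model of acetonitrile, in most cases within 0.8 kcal/mol, the span's greatest distance from the median; the margin takes up the spread of the shift: how near a continuum model comes to a real solvent is another matter. Worked through for this step, 5.7 kcal/mol plus 1.8 kcal/mol equals 7.5 kcal/mol; the barrier computed in the conductor-like model of acetonitrile is 9.7 kcal/mol, and that leaves 2.2 kcal/mol, outside the margin; the barrier in the gas phase, left as it is, lies 4.0 kcal/mol from the value computed in the conductor-like model of acetonitrile.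

How often such an estimate holds was counted on some computed cases of the class; for further cases it may hold less often.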